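A: How high is the barrier to the ring turn in these two molecules?

B: Begin with the drawings. Here is compound P, `[n:3]1([CH3:1])cc[cH:8][c:6]1-[c:7]1[cH:2]c(nc(N)[c:4]1[C:5]#N)-c1sccc1`, where C6-C7 joins a six-membered pyridine ring to a five-membered pyrrole ring. The pyridine ring also carries an amino group and a thiophene ring. Here is compound Q, `[c:14]1([cH:16]ccc[c:13]1[CH3:15])-[c:11]1[c:12](C#N)c(=O)n(Cc2ccccc2)c[cH:18]1`, where C14-C11 joins a six-membered pyridone ring to a benzene ring. The pyridone ring has a benzyl group on its nitrogen.

A: What do the two bonds have in common?

B: In each the step is a biaryl-type turn through the plane. On one side of each bond sits a ring with a cyano group, and on the other a ring with a methyl group. They part at that second ring: it has five members in compound P and six in compound Q, and its methyl group stands on nitrogen in the first and on carbon in the second.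

A: Where do the figures come from?

B: Energies and geometries are those of OrbMol v2, which is a neural network potential.

A: Take compound P first. What flanks its bond?

B: Around C6-C7 of compound P, C4 bears a cyano group, C2 bears a hydrogen, N3 bears a methyl group and C8 bears a hydrogen. In the flat form of compound P N3 lines up with C2, and C8 with C4.

A: And how does the turn run?

B: The twist of one ring against the other of compound P goes from about 40° in the form it leaves to 0° at the saddle point and to about 40° in the form it reaches. The torsion N3-C6-C7-C4 of compound P measures 180° at the transition state. Read the hydrogen labels next: H1 belongs to the methyl group on N3, and H2 sits on C2. At the transition state, where N3 of compound P meets C2, H1···H2 is down to 2.02 Å. On the opposite edge, H8 sits on C8, and C5 is the cyano carbon attached to C4. At the saddle point, where C8 of compound P meets C4, H8···C5 is down to 2.28 Å. At the saddle point C6-C7 of compound P comes to 1.47 Å; it is 1.46 Å in the form it leaves and 1.46 Å in the form it reaches. The angle C6-C7-C2 of compound P moves from 122° through 123° at the saddle to 121°.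

A: And the energy?

B: The scale is gas-phase electronic energy, from the starting form. The turn runs through a climb of 4.2 kcal/mol to the saddle point for compound P. One starting conformer of each molecule was followed. End minus start of compound P comes to 0.0 kcal/mol, and the two count as level.

A: Now compound Q. What flanks its bond?

B: Next to the axis of compound Q, C16 bears a hydrogen, C13 bears a methyl group, C18 bears a hydrogen and C12 bears a cyano group. At the saddle point C13 of compound Q faces C18 and C16 faces C12.

A: And its path?

B: The angle between the two ring planes of compound Q goes from about 65° in the form it leaves to 0° in the transition structure and to about 70° in the form it reaches. Here H15 belongs to the methyl group on C13, and H18 sits on C18. At the saddle point, where C13 of compound Q meets C18, H15···H18 is down to 1.91 Å. The turn passes over a barrier of 13.8 kcal/mol for compound Q. The end of compound Q lies at 0.1 kcal/mol against the start, which counts as level.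

A: What was the calculation trained on?

B: The potential was fitted to ωB97M-V in def2-TZVPD.

A: And how far did the search go?

B: Each molecule has one computed saddle point here, and others may exist.

A: Set the two side by side.

B: The barrier of compound Q is 9.6 kcal/mol higher than that of compound P.

A: Does that gap belong to the bond and its flanking groups alone?

B: The molecules differ in more than the groups beside the axis.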